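Carbamic acid carries an amino group and a hydroxyl group on its carbonyl carbon, and hydroxy isocyanate carries a hydroxyl group on the nitrogen at one end of its two adjacent double bonds: `N[C:2](O)=[O:3].O=[C:7]=[N:1]O>>N[C:2]1(O)[O:3][C:7](=O)[N:1]1O`. The bonds that change in this step: a carbon-nitrogen bond forms, a carbon-oxygen bond forms, a carbon-nitrogen double bond becomes a single bond and a carbon-oxygen double bond becomes a single bond; the members of its class, steps that start from two molecules, drawn from a public data set and recomputed here, share this pattern. Of a structure only the changing bonds, and which of them have an atom in common, decide on membership; 9 non-hydrogen atoms is the largest member's size.

Which atoms react in each molecule? In the acid they are the carbonyl carbon, C2, and the carbonyl oxygen, O3, joined by a double bond. In the isocyanate they are the central carbon, C7, and the nitrogen, N1, also joined by a double bond. C7 bears a terminal oxygen through a further double bond, and this oxygen stands outside the reacting set.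

How are the two molecules joined? C2-N1 forms, linking the acid's carbon to the isocyanate's nitrogen. O3-C7 forms, linking the acid's oxygen to the isocyanate's carbon.

What becomes of the two double bonds between the reacting pairs? In the same step, C2-O3 drops to a single bond and N1-C7 drops to a single bond.

What is new in the product? It has a four-membered ring of C2, O3, C7 and N1. C2 is now a saturated ring carbon bearing the amino and hydroxyl groups, C7 is a ring carbonyl carbon, O3 is a ring oxygen, and N1 is a ring nitrogen bearing its hydroxyl group.

One level throughout, B3LYP-D3(BJ)/def2-SVP, geometries and harmonic frequencies included; 298.15 K, ideal gases at 1 atm each; in this class two molecules meet at the saddle point; each barrier is taken from the separated molecules. Zero-point energy, thermal enthalpy and entropy all change on the way up; the first two changes, and minus the temperature times the third, make the electronic barrier a free energy of activation. A correction of +14.1 kcal/mol leads from this step's barrier of 17.1 kcal/mol in electronic energy to 31.2 kcal/mol in free energy. At the saddle point the two partners travel and tumble as one body; the free motion that is lost shows in the entropy term, +13.7 kcal/mol by itself.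

46 steps counted for the class: a median correction of +14.1 kcal/mol, four in five between +12.8 kcal/mol and +15.1 kcal/mol; this step's correction lies inside that range. To estimate a further step of this class, add 14.1 kcal/mol to its electronic barrier and expect to be within 1.3 kcal/mol, as for at least four in five counted steps. Here: 17.1 kcal/mol plus 14.1 kcal/mol makes 31.2 kcal/mol, against 31.2 kcal/mol computed: 0.0 kcal/mol apart, inside the margin.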